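`C[C:4](C)=[S+:2][O-:3].COC[C:9](C(=O)OC)=[CH2:6]>>COC[C@@:9]1(C(=O)OC)[C:4](C)(C)[S:2][O:3][CH2:6]1`

`C[C:4](C)=[S+:2][O-:3].CC[C:9](C(=O)OC)=[CH2:6]>>CC[C@@:9]1(C(=O)OC)[C:4](C)(C)[S:2][O:3][CH2:6]1`

One class holds both reactions shown: taken from left to right as drawn, either one is a 1,3-dipolar cycloaddition of a sulfine (a thiocarbonyl oxide) to an alkene.

The single change between the two reactions is the group on C9: the methoxymethyl member carries a methoxymethyl group there, the ethyl member an ethyl group. In the methoxymethyl member, a methylene joined to C9 leads through an ether oxygen to a methyl group; in the ethyl member, that methylene is bonded to the methyl group directly. On the left-hand side of each reaction stand two separate molecules. One is the sulfine, in which C4 is double-bonded to S2 and O3 is bonded to S2, with a positive formal charge on S2 and a negative formal charge on O3. The other is the alkene, in which C9 is double-bonded to C6 and also bears the ester group. On the right-hand side of each reaction stands one molecule, with a five-membered ring running C4, S2, O3, C6, C9 and back to C4, and with no formal charges. Two bonds are new on that side, C4-C9 and O3-C6. C4-S2 drops to a single bond, and C9-C6 drops to a single bond. The varied group stands on C9 on both sides, directly on an atom whose bonds change: on the left an alkene carbon, on the right a ring carbon bonded to C4 and C6.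

In the solvent model no structure is relaxed again: reactants and products stand as optimised in the gas phase; both reaction energies are defined alike: the difference between the separate, relaxed molecules of the two sides, with the left-hand side subtracted; reaction energies are ranked with their signs, the more negative being the lower, and not ranked at 1.0 kcal/mol or less apart; the four reaction energies are electronic energies, computed at B3LYP-D3(BJ)/def2-SVP.

The methoxymethyl member has a reaction energy of -35.9 kcal/mol in the gas phase, the ethyl member one of -33.8 kcal/mol; the difference comes to 2.1 kcal/mol, and the lower value belongs to the methoxymethyl member.

Taken in a conductor-like polarizable continuum model of acetonitrile, the reaction energy is -32.6 kcal/mol in the methoxymethyl member's case and -30.4 kcal/mol in the ethyl member's; the difference comes to 2.2 kcal/mol, and the lower value belongs to the methoxymethyl member.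

Subtracting the methoxymethyl member's reaction energy from the ethyl member's gives the energy of a formal exchange: the ethyl member's reaction forwards, the methoxymethyl member's backwards.

The step from the gas phase to the conductor-like model of acetonitrile changes the reaction energy of the methoxymethyl member by +3.3 kcal/mol and that of the ethyl member by +3.4 kcal/mol; with its sign, the difference is +2.1 kcal/mol before and +2.2 kcal/mol after the change, 0.1 kcal/mol apart.

For this class the count runs over 480 pairs, which draw on 376 reactions: by size, reaction energies shift by 3.4 kcal/mol in the median and differences change by 0.6 kcal/mol; eight in ten differences change by no more than 1.1 kcal/mol; a lower member is named in the gas phase in 374 pairs; in the conductor-like model of acetonitrile that member stays lower in 338, gives way in none, and the call is too close in 36; this pair was itself counted.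

On a further pair from this class, take the difference as it stands in the gas phase and use that value in the conductor-like model of acetonitrile: eight pairs out of ten stay within 1.1 kcal/mol; in 338 of the 374 ranked pairs the lower member stays the same; one reaction energy alone shifts by 3.4 kcal/mol in the median, at least double the 0.6 kcal/mol of a difference; the accuracy of the continuum model is not what these counts test.

Carried over unchanged, this pair's difference would be off by 0.1 kcal/mol, within the 1.1 kcal/mol allowed; the ranking is the same both times: the methoxymethyl member lies lower in the gas phase and in the conductor-like model of acetonitrile.

How often such an estimate holds was counted on some computed cases of the class; for further cases it may hold less often.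

A basis as small as def2-SVP describes oxidised sulfur poorly. On the same geometries the more reliable ωB97M-V/def2-TZVP gives gas-phase reaction energies of -28.8 kcal/mol for the methoxymethyl member and -27.2 kcal/mol for the ethyl member.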